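The forecaster reasoned that this is a formyl group handed from one nitrogen to another inside a single molecule. Let us put the structures on the board and follow that thought. We start from `C[N:4]([CH:2]=O)[C:6](=O)[NH2:7]`, and we end with two fragments, `C[N:4]=[C:6]=O` and `O=[CH:2][NH2:7]`. The formyl carbon C2 sits on the central nitrogen N4, which also carries a methyl group and the urea carbon C6. On the other side of C6 we find the terminal amino nitrogen N7. To reach the products, N7-C2 forms. N4-C2 breaks, and C6-N7 breaks as well. N4-C6, drawn single in the reactant, rises to a double bond in the isocyanate. The four atoms N4, C2, N7 and C6 close a ring of four in the transition state.

What did the forecaster make of the barrier? It reasoned that an acyl shift through four centres should be costly. It thought that N7 would be a reluctant nucleophile, since its lone pair was thought to be spread onto the urea carbonyl group. Against that, the forecaster held that the oxygen on C2 could take up charge while the formyl carbon passes between the two nitrogens. It also expected the two products to be good places to land, and it expected that to keep the cost below that of unassisted hydrogen shifts of the same ring size.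

On the geometry, the forecaster argued that an exchange of one nitrogen for another at C2 should be close to symmetric. From that it expected a saddle point about midway along the path. It guessed that both partial bonds at C2 would be stretched, with the breaking one expected to be somewhat longer than the forming one.

Now we turn to what the calculation gives, geometry before energy. For reference, we have N4-C2 measuring 1.37 Å at the reactant end of the path and C6-N7 measuring 1.35 Å. At the saddle point the calculation gives N7-C2 at 1.56 Å and N4-C2 at 1.99 Å and C6-N7 at 1.61 Å at the transition state. At C2 itself, N4-C2 at the transition state, 1.99 Å, is longer than N7-C2, 1.56 Å. For the end of the journey the calculation gives N7-C2 measuring 1.36 Å at the product end of the path.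

How far has each bond changed? A word on the bookkeeping: bond orders are Wiberg bond orders in the IAO basis and charges are IAO charges, at B3LYP-D3(BJ)/def2-SVP. The calculation finds that N7-C2 has covered 62% of the way to its product bond order at the transition state, and that N4-C2 has covered 70% of the way to its product bond order. For the urea bond, C6-N7 has covered 45% of the way to its product bond order. Over the whole set, the three forming and breaking bonds have made 59% of their change in bond order on average. The bond that turns into the isocyanate double bond appears in the calculation as N4-C6 with a bond order of 1.48. As for the course of the path, the path runs in two stages through a single transition state, with no minimum between them. Within it, along the path N4-C2 and N7-C2 change together.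

Where does the charge sit while the formyl group is in transit? On the nitrogen that lets go, the calculation gives -0.19 e on N4 at the reactant end of the path and -0.36 e on N4 at the transition state. On the nitrogen that picks up, it gives -0.49 e on N7 at the reactant end of the path and -0.33 e on N7 at the transition state.

Now we need an energy, and with it a convention: unless something else is named, an energy here is an electronic energy at M06-2X/def2-TZVP on geometries from B3LYP-D3(BJ)/def2-SVP in the gas phase, and a barrier is counted from the minimum at the reactant end of the path. The calculation gives a barrier of 56.4 kcal/mol in electronic energy above the minimum at the reactant end of the path at M06-2X/def2-TZVP//B3LYP-D3(BJ)/def2-SVP in the gas phase. For the step from end to end it gives a reaction energy of 19.5 kcal/mol in electronic energy between the minima at the two ends of the path at M06-2X/def2-TZVP//B3LYP-D3(BJ)/def2-SVP in the gas phase.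

We can go through the guesses one by one. On the place of the saddle point along the path: the blind forecast that the transition state would be central holds: the saddle point is central. On the new bond at C2: the blind forecast of 1.72 Å for N7-C2 at the transition state came out 0.16 Å too long. On the bond that C2 gives up: the forecast of 1.82 Å for N4-C2 came out 0.17 Å too short. On the height of the climb: the blind forecast of 39.0 kcal/mol for the barrier in electronic energy above the minimum at the reactant end of the path at M06-2X/def2-TZVP//B3LYP-D3(BJ)/def2-SVP in the gas phase came out 17.4 kcal/mol too low.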